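Student: In `O=[CH:4][O:9][C:7]#[N:6]>>O=[CH:4][N:6]=[C:7]=[O:9]`, of the bond from the formyl carbon to the bridging oxygen and the new bond from that carbon to the nitrogen of the cyano group, which has come furthest at the transition state?

Tutor: As drawn, the reactant is a formyl group joined through an oxygen to the carbon of a cyano group. The product carries the same formyl group on the nitrogen of an isocyanate group. C4-N6 forms and C4-O9 breaks, and the reacting atoms close a ring of four atoms at the transition state.

In the order reactant end of the path, transition state, product end, the bonds that change have these Wiberg orders (IAO basis, at B3LYP-D3(BJ)/def2-SVP): C4-N6 0.04, 0.18, 1.05; C4-O9 0.93, 0.26, 0.03; O9-C7 1.12, 1.41, 1.98; C7-N6 2.80, 2.28, 1.86.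

C4-O9 is the single bond between the formyl carbon and the bridging oxygen, and C4-N6 joins that carbon to the terminal nitrogen; at the transition state C4-O9, which breaks, has gone through 74% of its change in bond order, the most among the bonds that form or break, and C4-N6, which forms, through 14%, the least.

Over the bonds that form or break (C4-N6 and C4-O9), and not over those that only change their order, the synchronicity at the transition state comes to 0.32; at 1 all of them would have gone through the same share of their change in bond order.

Again reactant end, transition state, product end of the path: the labelled atoms' IAO charges, at B3LYP-D3(BJ)/def2-SVP, in e: C4 0.41, 0.42, 0.34; O9 -0.27, -0.43, -0.29; C7 0.30, 0.35, 0.56; N6 -0.25, -0.39, -0.35.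

O9 is the oxygen drawn between the formyl carbon and the cyano carbon, and in the product it is the terminal oxygen of the isocyanate group; at the transition state O9 is more negative than at the reactant end of the path, by 0.16 e, and than at the product end, by 0.14 e.

N6 is the nitrogen at the free end of the cyano group, bonded only to C7 in the reactant as drawn; the two largest shifts toward negative charge among the labelled atoms on the way to the transition state are O9's and N6's: 0.16 e and 0.14 e.

Added up over the changing bonds that end at one atom, the Wiberg orders at the reactant end of the path, at the transition state and at the product end come to: O9 (C4-O9 and O9-C7): 2.05, 1.67, 2.01, lowest at the transition state; N6 (C4-N6 and C7-N6): 2.84, 2.46, 2.91, lowest at the transition state.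

Of every 100 labelled atoms, in the steps computed for this set as this one was, that have two or more changing bonds and are more negative at the transition state than at either end of the path, the sum of these bonds' orders is lowest at the transition state, by 0.10 or more against both ends, in 95, neither lowest nor highest by that much in 5, and highest in 0; O9 is one of the 95 with the lowest sum at the transition state.

For the passage of the formyl group from O9 to N6 the calculation gives a barrier in electronic energy above the minimum at the reactant end of the path at ωB97M-V/def2-TZVP//B3LYP-D3(BJ)/def2-SVP in the gas phase that comes to 38.4 kcal/mol.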